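`FC(F)(F)[C:2]#[N+:3][O-:1].COC(=O)[C:9](CO)=[CH2:7]`

Look at the bonds with me, class. Two bonds form: C2-C7 is a new bond, and O1-C9 is a new bond as well. Nothing is broken outright. In the drawn structures C2-N3 drops to a double bond and C7-C9 drops to a single bond. The partners are `FC(F)(F)[C:2]#[N+:3][O-:1]` and `COC(=O)[C:9](CO)=[CH2:7]`, and what comes out is `COC(=O)[C@@:9]1(CO)[O:1][N:3]=[C:2](C(F)(F)F)[CH2:7]1`, a ring of five atoms as drawn. C9 carries the ester group and the hydroxymethyl group, C7 is the methylene end, and C2 carries the trifluoromethyl group.

What is open? How high is the barrier? And which of the several numbers that go by that name do you quote? You need a convention before any number: unless something else is named, an energy here is an electronic energy at ωB97M-V/def2-TZVP on geometries from B3LYP-D3(BJ)/def2-SVP in the gas phase, and a barrier is counted from the separated molecules.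

In that convention the saddle point stands at an 8.9 kcal/mol barrier in electronic energy above the separated molecules at ωB97M-V/def2-TZVP//B3LYP-D3(BJ)/def2-SVP in the gas phase.

Now walk through the kinds of energy. What does zero-point energy do? You get a 9.5 kcal/mol barrier in electronic energy with zero-point energy above the separated molecules at ωB97M-V/def2-TZVP//B3LYP-D3(BJ)/def2-SVP in the gas phase. The next kind on your walk comes out as a 9.2 kcal/mol barrier in enthalpy above the separated molecules at ωB97M-V/def2-TZVP//B3LYP-D3(BJ)/def2-SVP in the gas phase. The enthalpy of activation is the difference in enthalpy between the transition state and the starting point from which you count, thermal terms included. And free energy? The calculation finds a 22.7 kcal/mol barrier in free energy (harmonic, 1 atm) above the separated molecules at ωB97M-V/def2-TZVP//B3LYP-D3(BJ)/def2-SVP in the gas phase. For the step between these kinds, going from electronic energy to free energy (harmonic, 1 atm) at B3LYP-D3(BJ)/def2-SVP in the gas phase raises the barrier, counted from the separated molecules, by 13.7 kcal/mol. Treat the low modes differently and you quote a 23.3 kcal/mol barrier in free energy (low modes after Grimme, 1 atm) above the separated molecules at ωB97M-V/def2-TZVP//B3LYP-D3(BJ)/def2-SVP in the gas phase. Change the standard state as well and you have a 21.4 kcal/mol barrier in free energy (low modes after Grimme, 1 M) above the separated molecules at ωB97M-V/def2-TZVP//B3LYP-D3(BJ)/def2-SVP in the gas phase.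

Now keep the geometries and change the level. What does each one give? Side by side, with the saddle point and the minima on both sides kept as optimised at B3LYP-D3(BJ)/def2-SVP, the barrier in electronic energy above the separated molecules in the gas phase comes to 3.6 kcal/mol at B3LYP-D3(BJ)/def2-SVP, 2.4 kcal/mol at B3LYP-D3(BJ)/6-31G(d), 11.3 kcal/mol at M06-2X/def2-TZVP, 8.8 kcal/mol at ωB97X-D/6-311+G(d,p) and 8.9 kcal/mol at ωB97M-V/def2-TZVP. Against the geometry's own level, in electronic energy in the gas phase, the change from B3LYP-D3(BJ)/def2-SVP to M06-2X/def2-TZVP//B3LYP-D3(BJ)/def2-SVP raises the barrier, counted from the separated molecules, by 7.7 kcal/mol. Likewise, in electronic energy in the gas phase, the change from B3LYP-D3(BJ)/def2-SVP to ωB97X-D/6-311+G(d,p)//B3LYP-D3(BJ)/def2-SVP raises the barrier, counted from the separated molecules, by 5.2 kcal/mol. With the other small basis, in electronic energy in the gas phase, the change from B3LYP-D3(BJ)/def2-SVP to B3LYP-D3(BJ)/6-31G(d)//B3LYP-D3(BJ)/def2-SVP lowers the barrier, counted from the separated molecules, by 1.2 kcal/mol.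

What about a medium around the molecules? For acetonitrile, going from the gas phase to the SMD (solvation model based on density) continuum model of acetonitrile at B3LYP-D3(BJ)/def2-SVP, in electronic energy, moves the barrier, counted from the separated molecules, by 0.4 kcal/mol, which counts as about the same. For toluene, going from the gas phase to the SMD (solvation model based on density) continuum model of toluene at B3LYP-D3(BJ)/def2-SVP, in electronic energy, moves the barrier, counted from the separated molecules, by 0.8 kcal/mol, which counts as about the same.

One figure is still missing from your list, the harmonic one in the other standard state, and the computed value is a 20.8 kcal/mol barrier in free energy (harmonic, 1 M) above the separated molecules at ωB97M-V/def2-TZVP//B3LYP-D3(BJ)/def2-SVP in the gas phase.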